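`COC(=O)[C:9](C#N)=[N+:1]=[N-:3].Cl[C:6]#[CH:2]`

C9, the diazo carbon of `COC(=O)[C:9](C#N)=[N+:1]=[N-:3]`, carries two groups beside its nitrogens: a methyl ester, joined through its carbonyl carbon, and a cyano group. No hydrogen stands on C9. The two nitrogens form a chain off this carbon, with N1 in the middle bearing a formal positive charge and N3 at the end bearing a formal negative charge. The partner `Cl[C:6]#[CH:2]` is a two-carbon alkyne with chlorine on C6 and hydrogen on C2. The whole change is drawn as `COC(=O)[C:9](C#N)=[N+:1]=[N-:3].Cl[C:6]#[CH:2]>>COC(=O)[C@:9]1(C#N)[N:1]=[N:3][CH:2]=[C:6]1Cl`.

As drawn, from left to right, this step is a 1,3-dipolar cycloaddition of a diazo compound to an alkyne.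

Two bonds form, and each of them joins the two molecules. C9 takes up C6, the carbon with the chlorine, in the new bond C9-C6. N3, the end nitrogen, takes up C2, the carbon with the hydrogen, in the new bond N3-C2. Within the diazo unit, C9-N1 drops to a single bond. C6-C2, a triple bond in the alkyne, is drawn as a double bond on the product side. No bond is drawn as breaking, and every atom of both molecules ends up in the one product.

What is new in the product is a ring made of C9, N1, N3, C2 and C6, with no formal charges left on the nitrogens. C9 now bears four different groups: the ester, the cyano group, N1 and C6. The product is drawn as one mirror form at that centre. C6 still carries its chlorine and C2 its hydrogen.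

In this class two molecules meet at the saddle point; level, geometries and harmonic frequencies: B3LYP-D3(BJ)/def2-SVP, gas phase; both barriers count from the separated molecules. Zero-point energy is what a molecule's vibrations keep at absolute zero; a barrier takes in its change from starting point to saddle point. 17.5 kcal/mol in electronic energy, 17.9 kcal/mol with zero-point energy: a correction of +0.4 kcal/mol. Over 227 counted reactions of the class: a median of +0.8 kcal/mol, +0.5 kcal/mol to +1.2 kcal/mol for four in five. What to try on a further reaction of the class: add 0.8 kcal/mol, allow a margin of 0.4 kcal/mol; at least four cases in five stayed inside that. This reaction's own sum, 18.3 kcal/mol, misses the computed 17.9 kcal/mol by 0.4 kcal/mol: inside the margin.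

How often such an estimate holds was counted on some computed cases of the class; for further cases it may hold less often.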